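`CS(=O)(=O)[N:9]=[N+:8]=[N-:5].COC[C:2](C(=O)OC)=[CH2:3]`

Let's begin with the ring of five atoms in which the bonds change: N9, N8 and N5 from the azide chain, C3 and C2 from the alkene. Here is the step as drawn, with labels on the reacting atoms: `CS(=O)(=O)[N:9]=[N+:8]=[N-:5].COC[C:2](C(=O)OC)=[CH2:3]>>COC[C@:2]1(C(=O)OC)[N:9](S(C)(=O)=O)[N:8]=[N:5][CH2:3]1`. The step drawn here, read from left to right, is a 1,3-dipolar cycloaddition of an azide to an alkene.

Take the left-hand partner, `CS(=O)(=O)[N:9]=[N+:8]=[N-:5]`. You can see its three nitrogens standing in a chain: N9 is bonded to the sulfur of the sulfonyl group, N8 sits in the middle with a formal positive charge, and N5 stands at the open end with a formal negative charge. The other partner, `COC[C:2](C(=O)OC)=[CH2:3]`, has its double bond between C2 and C3. C3 is a methylene end, and C2 carries the ester group and the methoxymethyl group.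

Now read across to the product, `COC[C@:2]1(C(=O)OC)[N:9](S(C)(=O)=O)[N:8]=[N:5][CH2:3]1`. What has to happen to get there? Two new bonds form, N9-C2 and N5-C3. C2-C3 drops to a single bond, and N9-N8 drops to a single bond as well. N8-N5 is drawn double on both sides. In the product, N9 has three neighbours: the sulfur, N8 and C2. C2 has four: the ester carbon, the methoxymethyl carbon, N9 and C3.

The drawing tells you which atoms end up joined to which. The height of the climb and the shape of the path are still open, and for those you need two conventions. Unless something else is named, an energy here is an electronic energy at B3LYP-D3(BJ)/def2-SVP in the gas phase, and a barrier is counted from the complex of the two partners. Also, the bond orders are of Wiberg's kind, in the IAO basis and the charges are IAO charges.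

Where does the transition state lie? The transition state comes at 42% of the stretch of the path in which the bonds change, and judged by how far the bond changes have come, the transition state is early. At that place, look at N9-C2 and N5-C3: 42% into the stretch of the path in which the bonds change, the electronic energy at B3LYP-D3(BJ)/def2-SVP in the gas phase stands at 18.8 kcal/mol above the complex of the two partners; N9-C2 is 2.21 Å long (bond order 0.26), N5-C3 is 2.03 Å long (0.43).

How high is the climb? The calculation finds an 18.8 kcal/mol barrier in electronic energy above the complex of the two partners at B3LYP-D3(BJ)/def2-SVP in the gas phase. Beside it stands a 23.7 kcal/mol barrier in electronic energy above the complex of the two partners at ωB97M-V/def2-TZVP//B3LYP-D3(BJ)/def2-SVP in the gas phase.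

How many stages does the path have? The path runs in one stage.

Walk on along the path and look at N9-C2 and N5-C3 again: 99% into the stretch of the path in which the bonds change, the electronic energy at B3LYP-D3(BJ)/def2-SVP in the gas phase stands at 7.9 kcal/mol below the complex of the two partners; N9-C2 is 1.60 Å long (bond order 0.85), N5-C3 is 1.48 Å long (0.99). At 99% of that stretch the path is not yet at its end: the energy there lies 11.2 kcal/mol above the minimum at the product end of the path. The calculation gives a reaction energy of -19.1 kcal/mol in electronic energy between the minima at the two ends of the path at B3LYP-D3(BJ)/def2-SVP in the gas phase.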